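In the ylide `C/[N+:6]([CH2-:5])=[CH:2]/[C:1](C)=[O:9]`, C2 carries one hydrogen and an acetyl group built on C1 and O9, its neighbour N6 carries a methyl group and a formal positive charge, and C5 is a methylene end with a formal negative charge. In the alkyne `C[C:4]#[C:7]Br`, C7 carries a bromine atom and C4 a methyl group. The step is drawn as `C/[N+:6]([CH2-:5])=[CH:2]/[C:1](C)=[O:9].C[C:4]#[C:7]Br>>C[N:6]1[CH2:5][C:4](C)=[C:7](Br)[C@H:2]1[C:1](C)=[O:9]`. As drawn, from left to right, this step is a 1,3-dipolar cycloaddition of an azomethine ylide to an alkyne. The right side holds a single neutral molecule, `C[C:1](=[O:9])[C@@H:2]1[C:7](Br)=[C:4](C)[CH2:5][N:6]1C`, built on a five-membered ring with one nitrogen atom. Two bonds are new on the product side: C2-C7 joins the acetyl-bearing carbon to the bromine-bearing carbon, and C5-C4 joins the methylene end to the methyl-bearing carbon. C7-C4, a triple bond on the left, is a double bond on the right. The carbon-nitrogen double bond of the ylide is gone, and with it both formal charges: N6 has three single bonds, to its methyl group, C5 and C2. C2, with four different neighbours in the product, is drawn as a stereocentre of one configuration. A reaction energy is the difference between the separate, relaxed molecules of the two sides; the two levels differ in how the energy is computed, not in the structures: the geometries are those of B3LYP-D3(BJ)/def2-SVP; electronic energies in the gas phase are used throughout. At B3LYP/def2-SVP this step's reaction energy is -62.4 kcal/mol; at B3LYP-D3(BJ)/def2-SVP it is -72.1 kcal/mol, a shift of -9.7 kcal/mol. Within the class, over 482 counted steps, the same change of level shifts the reaction energy by -7.4 kcal/mol in the median, by -9.2 kcal/mol to -6.0 kcal/mol in eight of ten; among those counted, this step lies under that span. For a further step in this class, the class's rule gives that step's reaction energy at B3LYP-D3(BJ)/def2-SVP as the one at B3LYP/def2-SVP less 7.4 kcal/mol, with a margin of 1.8 kcal/mol, that span's farthest reach from its median; that margin is on the change of level alone. Worked on this step, -62.4 kcal/mol less 7.4 kcal/mol makes -69.8 kcal/mol; at B3LYP-D3(BJ)/def2-SVP the calculation gives -72.1 kcal/mol, a gap of 2.3 kcal/mol, outside the margin.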